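Student: Which bonds have to change in `c1coc([S@@:9]([S:3][CH3:2])=[O:1])c1>>[CH2:2]=[S:3].c1coc([S:9][OH:1])c1`, and what should I allow for on the barrier of a step like this?

Tutor: H2-O1 has to form, and H2-C2 and S3-S9 have to break. As drawn, from left to right, this step is a syn elimination of a thiosulfinate over five centres, giving a thiocarbonyl compound and a sulfenic acid. The reactant `[CH3:2][S:3][S@@:9](=[O:1])c1ccco1` is built around S9, a stereogenic sulfur drawn with three substituents: O1 on a double bond, a furan ring through the carbon next to the ring oxygen, and S3. S3 carries a methyl group, C2, and H2 is one of the three hydrogens on that carbon. C2-S3 rises to a double bond, giving `[CH2:2]=[S:3]`, with two hydrogens on C2. In the sulfenic acid `[OH:1][S:9]c1ccco1`, O1 now bears the former H2 and stands on S9 through a single bond. Geometries from B3LYP-D3(BJ)/def2-SVP; on them electronic energies in the gas phase, barriers from the reactant at its lowest located minimum. 17.0 kcal/mol at B3LYP/def2-SVP, 17.6 kcal/mol at B3LYP-D3(BJ)/def2-SVP: this step's barrier moves by +0.6 kcal/mol between the two. The median move among 96 steps of its class computed alike is +0.7 kcal/mol; between +0.1 kcal/mol and +1.9 kcal/mol fall eight of ten moves: this step lies inside that span. The median move of the class, +0.7 kcal/mol, falls short of the allowance in size, so the allowance weighs more; the B3LYP-D3(BJ)/def2-SVP barrier of a next step computed alike is estimated from its B3LYP/def2-SVP barrier by adding the class's median, and 1.2 kcal/mol is the allowance: eight of ten or more of the steps counted came within the allowance. Taken as it is, this step's barrier at B3LYP/def2-SVP misses the one at B3LYP-D3(BJ)/def2-SVP by 0.6 kcal/mol; the sum with the median is 17.7 kcal/mol, 0.1 kcal/mol the distance left: within the allowance. This step is one of the 96 steps counted. A basis as small as def2-SVP describes oxidised sulfur poorly. This step's barrier is better taken from ωB97M-V/def2-TZVP, which on the same geometries gives 29.5 kcal/mol.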